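`O=[C:7]1[O:3][CH2:6][CH:5]=[CH:2][C@H:1]1C(F)F>>O=[C:7]=[O:3].FC(F)/[CH:1]=[CH:2]\[CH:5]=[CH2:6]`

`O=[C:7]1[O:3][CH2:6][CH:5]=[CH:2][C@H:1]1C1CCC1>>O=[C:7]=[O:3].C1CC(/[CH:1]=[CH:2]\[CH:5]=[CH2:6])C1`

One class holds both reactions shown: taken from left to right as drawn, either one is a retro-hetero-Diels-Alder loss of carbon dioxide from a 3,6-dihydro-2-pyranone to a diene.

The difluoromethyl member and the cyclobutyl member share one ring on the left-hand side: six atoms in the order C1, C2, C5, C6, O3, C7, with a double bond between C2 and C5 and a carbonyl oxygen on C7. C6 is a methylene carbon, and O3 links it to C7. The right-hand side of each member holds two separate molecules: carbon dioxide, built from C7, O3 and the carbonyl oxygen, and an open-chain diene with the carbon chain C1, C2, C5, C6. The bond changes are the same in both members. C1-C7 breaks and C6-O3 breaks, and the ring is gone. C1-C2 rises to a double bond, C5-C6 rises to a double bond, and O3-C7 rises to a double bond. C2-C5 drops to a single bond. The one group that changes is a difluoromethyl group in the difluoromethyl member and a cyclobutyl group in the cyclobutyl member. On the left-hand side it sits on C1, an atom whose bonds change, between C2 and C7 in the ring. On the right-hand side it sits on the same atom, now one end of the diene, and carbon dioxide carries no such group.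

Which member has the lower, that is the more negative, reaction energy is said only for differences above 1.0 kcal/mol; reactants and products keep their gas-phase structures, and the solvent model is applied to these in a single-point calculation; both reaction energies are defined alike: the difference between the separate, relaxed molecules of the two sides, with the left-hand side subtracted; the level B3LYP-D3(BJ)/def2-SVP and electronic energy are common to the four reaction energies.

The difluoromethyl member's reaction energy in the gas phase amounts to 3.4 kcal/mol, the cyclobutyl member's to 1.0 kcal/mol; the difference comes to 2.4 kcal/mol, and the lower value belongs to the cyclobutyl member.

For the reaction energy in a conductor-like polarizable continuum model of acetonitrile the calculation returns 5.3 kcal/mol for the difluoromethyl member and 4.3 kcal/mol for the cyclobutyl member; neither is named as the lower, since 1.0 kcal/mol is too close to call.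

The difference, the cyclobutyl member's reaction energy less the difluoromethyl member's, is what a formal exchange would cost or give: the cyclobutyl member's reaction forwards together with the difluoromethyl member's backwards.

The difluoromethyl member's reaction energy shifts by +1.9 kcal/mol between the gas phase and the conductor-like model of acetonitrile; the cyclobutyl member's shifts by +3.3 kcal/mol: the difference goes from -2.4 kcal/mol to -1.0 kcal/mol, a change of 1.4 kcal/mol.

Within the class (300 counted pairs from 247 reactions), the median shift of a reaction energy is 3.2 kcal/mol in size, the median change of a difference 0.5 kcal/mol; eight in ten differences change by 1.0 kcal/mol or less; ranking is possible in the gas phase for 215 pairs: in the conductor-like model of acetonitrile the ranking comes out the same in 198, opposite in 1, too close to call in 16; this pair was itself counted.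

If a further pair from the class is to be judged, no correction is applied: the difference in the gas phase is taken over in the conductor-like model of acetonitrile, and eight times out of ten that misses by 1.0 kcal/mol or less; in 198 of the 215 ranked pairs the lower member stays the same; the 0.5 kcal/mol of a difference compares with 3.2 kcal/mol for a reaction energy on its own: at least double; the counts compare one setting with the other and give no verdict on the continuum model.

For this pair the rule is off by 1.4 kcal/mol, a miss outside the 1.0 kcal/mol that covers eight pairs in ten; the ranking that can be given in the gas phase, with the cyclobutyl member lower, is too close to call in the conductor-like model of acetonitrile.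

How often such an estimate holds was counted on some computed cases of the class; for further cases it may hold less often.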